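Which bonds are made and broken in the step `C[C:3]#[N+:1][CH-:5]/[C:9](C)=[N:6]/c1ccc(F)cc1>>C[c:3]1[n:1][cH:5][c:9](C)[n:6]1-c1ccc(F)cc1`, and what stands at the atoms that carry them? The step drawn here, read from left to right, is a ring closure of a C-imidoyl nitrile ylide to an imidazole.

One bond has to be made: C3-N6 forms and closes the ring. No bond has to be broken outright; the other changes are changes of drawn bond type between atoms that stay joined. The reactant `C[C:3]#[N+:1][CH-:5]/[C:9](C)=[N:6]/c1ccc(F)cc1` is an open chain with two formal charges, plus on N1 and minus on C5. The product `C[c:9]1[cH:5][n:1][c:3](C)[n:6]1-c1ccc(F)cc1` is a neutral imidazole, a five-membered ring of three carbon atoms and two nitrogen atoms. Its drawing with alternating single and double bonds gives the changes at the other reacting atoms. C3-N1 is a triple bond in the reactant and a double bond in the product. C9-N6 drops to a single bond. C5-C9 rises to a double bond. C3, the nitrile carbon of the ylide, carries a methyl group, and this group stands on C3 of the ring in the product. N6, the imine nitrogen, carries a para-fluorophenyl group, and the new bond makes it the ring nitrogen bearing that aryl group. C9 carries the second methyl group, and C5 carries one hydrogen.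

Throughout this class one molecule becomes another; both reaction energies are taken between the reactant and the product, each at its lowest located minimum, the reactant side's energy being taken off the product side's; a single level serves throughout, B3LYP-D3(BJ)/def2-SVP in the gas phase, for geometries and harmonic frequencies too; 298.15 K, every species an ideal gas at 1 atm. A correction of +4.9 kcal/mol leads from this step's reaction energy of -56.9 kcal/mol in electronic energy to -52.0 kcal/mol in free energy. Zero-point energy and thermal enthalpy give +1.8 kcal/mol of the correction, the entropy term +3.1 kcal/mol. For the 14,077 computed steps of whatever class in which one molecule becomes another, the largest with 26 non-hydrogen atoms, the correction has a median of 0.0 kcal/mol, and four in five lie between -1.7 kcal/mol and +2.8 kcal/mol; so a step of no known class is estimated by its electronic reaction energy unchanged, with 2.8 kcal/mol as the margin. +4.9 kcal/mol is the median correction of 43 counted steps of this one class; four in five of them lie from +4.0 kcal/mol to +5.7 kcal/mol; the step told here stands inside that range. Knowing the class sharpens the estimate: add 4.9 kcal/mol to the electronic reaction energy of a further step to reach the one in free energy, margin 0.9 kcal/mol (how far that range reaches from its median); the two margins come from how far the corrections scatter; the error of the level itself is in neither. On this step the coarser rule adds nothing: -56.9 kcal/mol against -52.0 kcal/mol computed, 4.9 kcal/mol apart, outside the coarser rule's margin of 2.8 kcal/mol. With the class's median, -56.9 kcal/mol plus 4.9 kcal/mol, the estimate for this step, -52.0 kcal/mol, meets the computed value to the tenth; here the class's rule comes nearer. On the same geometries the more reliable ωB97M-V/def2-TZVP gives this step an electronic reaction energy of -64.3 kcal/mol.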